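Here is the drawing I start from, and the thing I check is what hangs on each reacting atom: `Fc1cccc([C@H:6]2[CH2:9][CH:3]=[N:5]2)c1>>Fc1cccc(/[CH:6]=[N:5]/[CH:3]=[CH2:9])c1`. C6 is the busy one. It carries a single hydrogen and a meta-fluorophenyl ring, it is bonded to N5 and C9, and it is the one stereocentre drawn in the reactant. C9, right next to it, is a bare methylene with no substituent. C3 carries one hydrogen and nothing else. N5 carries neither hydrogen nor group: it is bonded to C3 and C6 and to nothing further. The fluorine stands on the aryl ring, meta to the point of attachment, and sits on none of the reacting atoms. The reactant holds a four-membered ring of three carbons and one nitrogen, with one carbon-nitrogen double bond in it. The product has lost that ring, and the aryl ring is the one ring left.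

As drawn, from left to right, this step is a four-electron ring opening of a 1-azetine.

Now the bookkeeping, atom by atom. Walking round the reactant ring, the atoms run C6, C9, C3, N5 and back to C6, with the double bond between C3 and N5. The C9-C6 bond breaks, and it is the one bond lost outright. No bond forms between atoms that were apart, because the other three bonds that change are already there in the ring. C9-C3 rises to a double bond, so C9 ends as the methylene end of a vinyl group on nitrogen. N5-C6 rises to a double bond, so C6 becomes an imine carbon and stops being a stereocentre. C3-N5 drops to a single bond. The product is an open chain, C6, N5, C3, C9 in a row, reading double bond, single bond, double bond along it. The aryl ring stays on C6 with its hydrogen, C3 keeps its hydrogen, and C9 keeps both of its hydrogens. No hydrogen moves and no charge is drawn on either side, so reactant and product are isomers, and the whole change is a reshuffling of bonds among these four atoms.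

Energies are electronic, at B3LYP-D3(BJ)/def2-SVP in the gas phase, counted from the minimum at the reactant end of the path; how far a bond has come means the share made of its change in Wiberg bond order between the path's two ends. The barrier comes to 26.2 kcal/mol, the reaction energy to -13.1 kcal/mol. At the saddle point C9-C6 measures 2.09 Å (bond order 0.57). The breaking bond has come 44% of its way at the saddle point; the 284 steps of its class computed alike show a median of 46%, eight of ten between 44% and 50%: this step lies at the lower edge of that span, within a point of its end. Halved at the median of their reaction energies, -6.2 kcal/mol, these steps show a median of 45% at the saddle points of the more downhill half and of 47% in the other half: in this class the bonds have come less far at the saddle points of the more downhill steps; this step is of the more downhill half. Three classes computed alike, in the order of their median reaction energies, each with that median and with the median of how far the bonds have come at its saddle points: an allylboration of an aldehyde, 67 steps: -36.4 kcal/mol, 38%; a rearrangement of an isocyanide to a nitrile, 195 steps: -19.3 kcal/mol, 61%; this step's class, 284 steps: -6.2 kcal/mol, 46%. On a next step of this step's class allow for 4 points to either side of the class's median: eight of ten or more of its steps lie within that; less far the more downhill that next step is.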